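Notes to self: read the structures before anything else. In `c1csc([C:8]#[N+:1][O-:5])c1` the thiophene ring sits on C8, C8 is triply bonded to N1, and N1 carries O5. As drawn, N1 has the formal plus charge and O5 the formal minus charge. In `C/[CH:6]=[CH:7]/Br` the alkene carbons are C6 and C7: C6 carries the methyl group and one hydrogen, C7 carries the bromine and one hydrogen. The drawn product is `C[C@H:6]1[O:5][N:1]=[C:8](c2cccs2)[C@@H:7]1Br`.

Now what is linked to what in that product. O5 is joined to C6, which keeps the methyl group. C8 is joined to C7, which keeps the bromine, and C8 still carries the thiophene ring. N1 sits between O5 and C8. C6 and C7 stay bonded, so the new ring runs O5, N1, C8, C7, C6. The two formal charges are gone on the right-hand side, and every atom of both partners is still there.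

Two bonds form, C8-C7 and O5-C6. C7-C6 drops to a single bond. C8-N1 is drawn triple on the left and double on the right.

As drawn, from left to right, this step is a 1,3-dipolar cycloaddition of a nitrile oxide to an alkene.

Conventions, before any number. Energies are given in electronic energy at B3LYP-D3(BJ)/def2-SVP in the gas phase and a barrier is counted from the complex of the two partners, unless something else is named. By bond order is meant the Wiberg bond order in the IAO basis, by charge the IAO charge. The path has a single stage.

Now the path itself, from the reactant end. The atoms to watch are C8 and C7 on one side, O5 and C6 on the other. At 1% of the stretch of the path in which the bonds change, the electronic energy at B3LYP-D3(BJ)/def2-SVP in the gas phase is 9.5 kcal/mol above the complex of the two partners, with C8-C7 at 2.56 Å (bond order 0.05), O5-C6 at 2.54 Å (0.05).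

Where does the transition state lie? The transition state comes at 33% of the stretch of the path in which the bonds change. The atoms to look at there are the same two pairs, C8 with C7 and O5 with C6. At 33% of the stretch of the path in which the bonds change, the electronic energy at B3LYP-D3(BJ)/def2-SVP in the gas phase is 16.6 kcal/mol above the complex of the two partners, with C8-C7 at 2.19 Å (bond order 0.31), O5-C6 at 2.27 Å (0.23).

The path goes on beyond the point at 33% of that stretch: the energy there is still 54.8 kcal/mol above the minimum at the product end of the path. The calculation gives a reaction energy of -38.2 kcal/mol in electronic energy between the minima at the two ends of the path at B3LYP-D3(BJ)/def2-SVP in the gas phase.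

How high is the barrier? The computed path has a 16.6 kcal/mol barrier in electronic energy above the complex of the two partners at B3LYP-D3(BJ)/def2-SVP in the gas phase. Beside it stands an 18.9 kcal/mol barrier in electronic energy above the complex of the two partners at ωB97M-V/def2-TZVP//B3LYP-D3(BJ)/def2-SVP in the gas phase.

And how far have the two forming bonds come at the transition state? The two forming bonds have made 28% of their change in bond order at the transition state, on average: by that measure (under 40% early, over 60% late) it is early; where it lies on the way, in per cent of the stretch, is another measure. With the geometries unchanged, a better level, ωB97M-V/def2-TZVP, gives this step a reaction energy of -46.9 kcal/mol.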